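`C[C:5](N)([CH:4]=O)[NH2:1]`

Which bonds have to be made and broken? Look for C4-H1, N1-H1 and C5-C4 in this reaction: `C[C:5](N)([CH:4]=O)[NH2:1]>>[H]/[N:1]=[C:5](/C)N.O=[CH2:4]`. A class here gathers steps in which the same bonds change; in this step a carbon-hydrogen bond forms, a carbon-carbon bond breaks, a hydrogen-nitrogen bond breaks and a carbon-nitrogen single bond becomes a double bond; its fellow members are steps that start from one molecule, from two public data sets, recomputed here. Of a structure only the changing bonds, and which of them have an atom in common, decide on membership; 9 non-hydrogen atoms is the largest member's size.

What do you have at the start? You have a single molecule, `C[C:5](N)([NH2:1])[CH:4]=O`, an aldehyde with two amino groups on the carbon next to the formyl group. Let us go through the labels. C5 carries four groups: a methyl group, the amino group of N1, a second amino group and the formyl carbon C4. C4 bears one hydrogen and a double bond to oxygen. N1 bears two hydrogens, and H1 is one of them.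

Now, what happens to H1? The N1-H1 bond breaks and the C4-H1 bond forms, which hands H1 from nitrogen to carbon. And the link between C4 and C5? The C5-C4 bond breaks, and the one molecule becomes two. C5-N1 rises to a double bond. At the saddle point, you can trace C5, N1, H1 and C4 as a ring of four atoms.

What is new in the products? You now have `[H]/[N:1]=[C:5](/C)N`, an amidine, in which N1 bears one hydrogen and a double bond to C5, and C5 has lost its link to C4. Beside it stands formaldehyde, `[CH2:4]=O`, whose carbon C4 now bears two hydrogens, the former H1 being the new one.

Measured from the minimum at the reactant end of the path, the two barriers share one level, B3LYP-D3(BJ)/def2-SVP, which also gave geometries and harmonic frequencies; the gas counts as ideal, 1 atm, 298.15 K; in this class one molecule passes through the saddle point. The Gibbs free energy of activation is the electronic barrier plus the changes in zero-point energy and thermal enthalpy, plus the entropy term, which is minus the temperature times the change in entropy. In free energy the barrier of this step reads 76.9 kcal/mol, in electronic energy 79.6 kcal/mol: they differ by the correction, -2.7 kcal/mol. In the 163 steps counted for this class the median correction is -5.2 kcal/mol, four in five from -7.4 kcal/mol to -3.5 kcal/mol; this step's correction lies over that range. For a further step of the class: its electronic barrier less 5.2 kcal/mol, margin 2.2 kcal/mol: enough in at least four of five counted steps. On this step the rule predicts 74.4 kcal/mol, the calculation finds 76.9 kcal/mol, 2.5 kcal/mol away, outside the margin.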